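`C[CH:7]=[N+:6]=[N-:5].C[C:8](C)=[CH2:2]>>C[C@H:7]1[N:6]=[N:5][C:8](C)(C)[CH2:2]1`

`COC(=O)[CH:7]=[N+:6]=[N-:5].C[C:8](C)=[CH2:2]>>COC(=O)[C@H:7]1[N:6]=[N:5][C:8](C)(C)[CH2:2]1`

Each of the two reactions drawn here, read from left to right, is a 1,3-dipolar cycloaddition of a diazo compound to an alkene.

The alkene stays the same in the methyl member and the methoxycarbonyl member: it is isobutene, with C2 as the methylene end of its double bond and C8 carrying two methyl groups. The diazo unit is also the same, a chain of three atoms, C7, N6 and N5, with a formal plus charge on the central N6 and a formal minus charge on the end atom N5. C7 carries one hydrogen and one other group.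

Across the arrow, two new bonds form: C7-C2 and N5-C8. No bond breaks outright. C7-N6 drops to a single bond, and C2-C8 drops to a single bond. N6-N5 is drawn as a double bond on both sides.

The one change is the group on C7. The methyl member has a methyl group there: its diazo compound is diazoethane. The methoxycarbonyl member has an ester group there, joined through its carbonyl carbon: its diazo compound is methyl diazoacetate. This group sits directly on a reacting atom, a carbon that takes one of the two new bonds.

Each product is a ring of five atoms, C7, N6, N5, C8 and C2, with the two nitrogens side by side. C7 keeps its hydrogen and its group, C8 keeps its two methyl groups, and C2 is a ring methylene.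

The zero of both barriers is the separated molecules; every barrier below is an electronic energy in the gas phase; the geometries come from B3LYP-D3(BJ)/def2-SVP for both levels; which barrier is the lower is said only for gaps over 1.0 kcal/mol.

At M06-2X/def2-TZVP, the methyl member has a barrier of 17.2 kcal/mol and the methoxycarbonyl member one of 22.4 kcal/mol; between the two lies a gap of 5.2 kcal/mol, the methyl member being the lower.

The methyl member comes to a barrier of 15.8 kcal/mol at ωB97M-V/def2-TZVP, the methoxycarbonyl member to one of 20.5 kcal/mol; the methyl member's is the lower by 4.7 kcal/mol.

Going from M06-2X/def2-TZVP to ωB97M-V/def2-TZVP, the barrier of the methyl member moves by -1.4 kcal/mol, that of the methoxycarbonyl member by -1.9 kcal/mol; taken as the methoxycarbonyl member's barrier less the methyl member's, the gap is +5.2 kcal/mol at M06-2X/def2-TZVP and +4.7 kcal/mol at ωB97M-V/def2-TZVP, a move of 0.5 kcal/mol.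

With 131 pairs of 148 reactions of this class counted, by size, the median move is 1.2 kcal/mol for a barrier and 0.3 kcal/mol for a gap, and eight gaps of ten move by 0.6 kcal/mol or less; the order that is called at M06-2X/def2-TZVP, in 109 pairs, stands at ωB97M-V/def2-TZVP in 108, is turned round in none and is too close to call in 1; the count holds this pair too.

Turning to a further pair of the class, the gap at ωB97M-V/def2-TZVP is usually found within 0.6 kcal/mol of the gap at M06-2X/def2-TZVP; against a gap's 0.3 kcal/mol, a barrier's own median move is 1.2 kcal/mol: twice as much or more; none of these numbers says how accurate either level is.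

With 0.5 kcal/mol, the move of this pair's gap lies within the 0.6 kcal/mol that eight of ten keep; the methyl member has the lower barrier at M06-2X/def2-TZVP and at ωB97M-V/def2-TZVP alike: the order holds.

How often such an estimate holds was counted on some computed cases of the class; for further cases it may hold less often.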